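Note to self, the diazo cycloaddition, step as drawn: `CC[C:8](C)=[N+:1]=[N-:7].O=C[CH:3]=[CH2:2]>>CC[C@:8]1(C)[N:1]=[N:7][CH2:2][C@H:3]1C=O`.

Groups come first. C8 is the diazo carbon: it carries a methyl group and an ethyl group and has no hydrogen on it. Bonded to it is N1, the central nitrogen with the formal plus charge, and bonded to N1 is N7, the terminal nitrogen with the formal minus charge. On the other molecule, C3 is the alkene carbon that carries the formyl group and one hydrogen, and C2 is the methylene end of the same double bond. The formyl carbon and its oxygen have no labels, and the formyl group comes through intact as drawn.

Now pair up the ends. The diazo chain has two ends, C8 and N7, and the alkene has two ends, C3 and C2, so two new bonds close a ring. The drawn product says which end goes where: C8 joins C3, and N7 joins C2. That puts the carbon with the two alkyl groups right next to the carbon with the formyl group, and the methylene carbon ends up on nitrogen.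

The product is a five-membered ring made of C8, N1, N7, C2 and C3, with a nitrogen-nitrogen double bond in it. Both formal charges are gone there. C8 now holds four different groups: methyl, ethyl, N1 and C3. C3 holds the formyl group, its hydrogen, C8 and C2, so the product has two stereocentres, as drawn. All of this belongs to one step, and at its saddle point the reacting atoms form a ring of five atoms, with the formyl group s-trans to the reacting C3-C2 double bond. How high is that saddle point?

Each number in a solvent rests on single points at the gas-phase geometries, in electronic energy at B3LYP-D3(BJ)/def2-SVP, and is set against the gas phase; the barrier is counted from the complex of the two partners; up to 0.5 kcal/mol counts as about the same. The calculation gives a barrier of 11.9 kcal/mol in the gas phase. Acetonitrile lowers the barrier by 1.0 kcal/mol in the conductor-like model and lowers it by 1.0 kcal/mol in SMD. Toluene lowers the barrier by 0.5 kcal/mol in the conductor-like model and lowers it by 0.5 kcal/mol in SMD: both count as about the same as in the gas phase. Between the two solvents in the conductor-like model the barrier differs by 0.5 kcal/mol, which counts as about the same. Charges are IAO charges. The labelled atoms are the diazo carbon C8, its nitrogens N1 and N7, and the alkene carbons C3 and C2: C8-C3 and N7-C2 form, C8-N1 drops to a single bond, C3-C2 drops to a single bond, and N1-N7 is drawn double on both sides. Signs aside, the labelled atoms bear about as much charge at the transition state as at the reactant end of the path. In every 100 steps computed alike whose labelled atoms bear about as much charge, signs aside, at the transition state, acetonitrile in the conductor-like model lowers the barrier in 51, raises it in 16 and leaves it about the same in 33: this step belongs to the 51 with the lower barrier; in SMD acetonitrile lowers this step's barrier.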